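Notes to self, starting from the reactant, `C1CC[C@@:7](C2CC2)([N+:5](=[O:8])[O-:1])[CH2:6]CC1`. C7 carries the nitro group, through N5, and a cyclopropyl group. O1 and O8 are the two oxygens on N5. The neighbouring ring carbon C6 is a methylene and holds H6. The main ring as drawn has seven atoms.

The whole step as drawn: `C1CC[C@@:7](C2CC2)([N+:5](=[O:8])[O-:1])[CH2:6]CC1>>[O:8]=[N:5][OH:1].C1CC[C:7](C2CC2)=[CH:6]CC1`.

The step drawn here, read from left to right, is a five-centre loss of nitrous acid from a nitroalkane.

Reading the two sides against each other: the H6-O1 bond forms, and H6-C6 and C7-N5 break. C6-C7 rises to a double bond. The saddle point and the minima on both sides were optimised at B3LYP-D3(BJ)/def2-SVP, and every other level here is a single point on those geometries. How high is the step at the geometry's own level? What does each other level give on these same structures, and how far does each number sit from the first one?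

The setting, unless another is named: electronic energy, B3LYP-D3(BJ)/def2-SVP, the gas phase, with a barrier measured from the reactant at its lowest located minimum. The reference figure for this step is a barrier of 37.4 kcal/mol at B3LYP-D3(BJ)/def2-SVP in the gas phase, in electronic energy, above the reactant at its lowest located minimum. The first single point gives a barrier of 36.7 kcal/mol at B3LYP/def2-SVP//B3LYP-D3(BJ)/def2-SVP in the gas phase, in electronic energy, above the reactant at its lowest located minimum. Swapping the basis set brings a barrier of 38.4 kcal/mol at B3LYP-D3(BJ)/6-31G(d)//B3LYP-D3(BJ)/def2-SVP in the gas phase, in electronic energy, above the reactant at its lowest located minimum. With another functional the calculation has a barrier of 41.2 kcal/mol at PBE0-D3(BJ)/def2-SVP//B3LYP-D3(BJ)/def2-SVP in the gas phase, in electronic energy, above the reactant at its lowest located minimum. A further functional comes with a barrier of 43.3 kcal/mol at ωB97X-D/def2-SVP//B3LYP-D3(BJ)/def2-SVP in the gas phase, in electronic energy, above the reactant at its lowest located minimum. The final level in the series gives a barrier of 40.8 kcal/mol at ωB97X-D/6-311+G(d,p)//B3LYP-D3(BJ)/def2-SVP in the gas phase, in electronic energy, above the reactant at its lowest located minimum.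

Now the other end of the path, the nitrous acid and the ring alkene as separate molecules. The reference figure here is a reaction energy of 24.3 kcal/mol at B3LYP-D3(BJ)/def2-SVP in the gas phase, in electronic energy, between the separate, relaxed molecules of the two sides. The first single point gives a reaction energy of 17.5 kcal/mol at B3LYP/def2-SVP//B3LYP-D3(BJ)/def2-SVP in the gas phase, in electronic energy, between the separate, relaxed molecules of the two sides. Swapping the basis set brings a reaction energy of 24.0 kcal/mol at B3LYP-D3(BJ)/6-31G(d)//B3LYP-D3(BJ)/def2-SVP in the gas phase, in electronic energy, between the separate, relaxed molecules of the two sides. The next entry is a reaction energy of 29.4 kcal/mol at PBE0-D3(BJ)/def2-SVP//B3LYP-D3(BJ)/def2-SVP in the gas phase, in electronic energy, between the separate, relaxed molecules of the two sides. After it comes a reaction energy of 27.2 kcal/mol at ωB97X-D/def2-SVP//B3LYP-D3(BJ)/def2-SVP in the gas phase, in electronic energy, between the separate, relaxed molecules of the two sides. The series closes with a reaction energy of 23.0 kcal/mol at ωB97X-D/6-311+G(d,p)//B3LYP-D3(BJ)/def2-SVP in the gas phase, in electronic energy, between the separate, relaxed molecules of the two sides.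

Back to the barrier, with each single point set against the geometry's own level, in the same order. For the first pair, from B3LYP-D3(BJ)/def2-SVP to B3LYP/def2-SVP//B3LYP-D3(BJ)/def2-SVP the barrier, counted from the reactant at its lowest located minimum, moves by 0.7 kcal/mol: the two values count as about the same; both barriers are in electronic energy in the gas phase. With the basis set swapped, from B3LYP-D3(BJ)/def2-SVP to B3LYP-D3(BJ)/6-31G(d)//B3LYP-D3(BJ)/def2-SVP the barrier, counted from the reactant at its lowest located minimum, moves by 1.0 kcal/mol: the two values count as about the same; both barriers are in electronic energy in the gas phase. Turning to the next functional, from B3LYP-D3(BJ)/def2-SVP to PBE0-D3(BJ)/def2-SVP//B3LYP-D3(BJ)/def2-SVP the barrier, counted from the reactant at its lowest located minimum, rises by 3.8 kcal/mol; both barriers are in electronic energy in the gas phase. For the level after that, from B3LYP-D3(BJ)/def2-SVP to ωB97X-D/def2-SVP//B3LYP-D3(BJ)/def2-SVP the barrier, counted from the reactant at its lowest located minimum, rises by 5.9 kcal/mol; both barriers are in electronic energy in the gas phase. And for the final level in the series, from B3LYP-D3(BJ)/def2-SVP to ωB97X-D/6-311+G(d,p)//B3LYP-D3(BJ)/def2-SVP the barrier, counted from the reactant at its lowest located minimum, rises by 3.4 kcal/mol; both barriers are in electronic energy in the gas phase.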